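`C/[N+:4]([CH2-:5])=[CH:6]/C#N.C[C:10]#[CH:3]>>C[N:4]1[CH2:5][CH:3]=[C:10](C)[C@@H:6]1C#N`

`C/[N+:4]([CH2-:5])=[CH:6]/[C:9](C)=[O:1].C[C:10]#[CH:3]>>C[N:4]1[CH2:5][CH:3]=[C:10](C)[C@H:6]1[C:9](C)=[O:1]`

The two reactions drawn here belong to one class: read from left to right, each is a 1,3-dipolar cycloaddition of an azomethine ylide to an alkyne.

The cyano member and the acetyl member share their alkyne and the skeleton of their ylide. The alkyne is propyne: its terminal carbon C3 carries one hydrogen, and C10 carries the methyl group. In the ylide, N4 bears a methyl group and a formal positive charge; it is bonded to C5, a methylene end with a formal negative charge, and by a double bond to C6, which carries one hydrogen and one other group. In both members two bonds form, C6-C10 and C5-C3, and none breaks as drawn. The C10-C3 triple bond becomes a double bond, and the double bond between nitrogen and C6 becomes a single bond. The one group that is changed stands on C6, an atom that gains a bond: a cyano group in the cyano member, and in the acetyl member an acetyl group, joined to C6 through its carbonyl carbon C9, which carries O1. Each product is a five-membered ring of four carbons and one nitrogen, with one carbon-carbon double bond. In that ring, N4 and C10 each keep a methyl group, C6 keeps the cyano or acetyl group, and the double bond joins C3 and C10.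

The zero of both barriers is the separated molecules; which barrier is the lower is said only for gaps over 1.0 kcal/mol; the energies at both levels rest on the geometries optimised at B3LYP-D3(BJ)/def2-SVP; the numbers compared are electronic energies in the gas phase.

For the cyano member the barrier at M06-2X/def2-TZVP is 4.9 kcal/mol, for the acetyl member it is 8.4 kcal/mol: the cyano member has the lower barrier, by 3.5 kcal/mol.

At ωB97M-V/def2-TZVP, the cyano member has a barrier of 4.6 kcal/mol and the acetyl member one of 8.1 kcal/mol: the two lie 3.5 kcal/mol apart, and the cyano member has the lower barrier.

The change from M06-2X/def2-TZVP to ωB97M-V/def2-TZVP moves the cyano member's barrier by -0.3 kcal/mol and the acetyl member's by -0.3 kcal/mol: taken as the acetyl member's barrier less the cyano member's, the gap is +3.5 kcal/mol before the change and after, the same to the tenth.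

For the 77 pairs counted in this class, which 77 reactions make up, by size, the median move is 0.6 kcal/mol for a barrier and 0.2 kcal/mol for a gap, and eight gaps of ten move by 0.3 kcal/mol or less; counted over the 51 pairs whose gap is called at M06-2X/def2-TZVP: the same order at ωB97M-V/def2-TZVP in 45, the other order in none, too close to call in 6; this pair is one of those counted.

When a further pair of the class is taken up, take the gap at M06-2X/def2-TZVP as the estimate of the gap at ωB97M-V/def2-TZVP, usually to within 0.3 kcal/mol; a single barrier is another matter: its median move, 0.6 kcal/mol, is at least twice the gap's, 0.2 kcal/mol; what is counted is what the change of level does to a pair's gap, not the error of either level.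

For this pair the gap's move is 0.0 kcal/mol: within the 0.3 kcal/mol that covers eight cases of ten; the pair's order holds: the cyano member has the lower barrier at M06-2X/def2-TZVP and at ωB97M-V/def2-TZVP.

How often such an estimate holds was counted on some computed cases of the class; for further cases it may hold less often.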